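The bonds that have to be made and broken in `CC(C)[C:4]1=[CH:2][C:3](=O)[C@@H:7]1[Si](C)(C)C>>CC(C)/[C:4]([CH:2]=[C:3]=O)=[CH:7]/[Si](C)(C)C` are four: C3-C7, C3-C2, C4-C7 and C2-C4. These are all the bonds of the ring, so every ring bond is touched. C3-C7 breaks, and it is the one bond that is lost. C3-C2 rises to a double bond. C4-C7 rises to a double bond. C2-C4 drops to a single bond. No bond forms between atoms that were not already joined.

The reactant `CC(C)[C:4]1=[CH:2][C:3](=O)[C@@H:7]1[Si](C)(C)C` is a cyclobutenone, a four-membered ring with one carbon-carbon double bond and one ketone carbonyl. Reading round the ring, C4 carries the isopropyl group and is double-bonded to C2, which carries one hydrogen. C2 is joined to the carbonyl carbon C3, and C3 is joined to C7. C7 bears the trimethylsilyl group and one hydrogen, and it closes back onto C4. As drawn, C7 is the one stereocentre of the reactant.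

The product `CC(C)/[C:4]([CH:2]=[C:3]=O)=[CH:7]/[Si](C)(C)C` is an open chain, a vinylketene. Its cumulated end runs from C2 through C3 to the oxygen, with C3 double-bonded on both sides. C2 is joined by a single bond to C4, and C4 is double-bonded to C7. The stereocentre is gone. Across C4-C7 the drawn product has the trimethylsilyl group trans to the isopropyl group, so it stands cis to the C2 arm. C3 keeps its oxygen, the silicon stays on C7, and the isopropyl group stays on C4.

Each number in a solvent rests on single points at the gas-phase geometries, in electronic energy at B3LYP-D3(BJ)/def2-SVP, and is set against the gas phase; the barrier is counted from the minimum at the reactant end of the path; up to 0.5 kcal/mol counts as about the same. For the opening of this ring the calculation gives a barrier of 21.1 kcal/mol in the gas phase. For acetonitrile, the conductor-like model raises the barrier by 1.9 kcal/mol; SMD raises it by 1.8 kcal/mol. For toluene, the conductor-like model raises the barrier by 1.0 kcal/mol; SMD raises it by 1.0 kcal/mol. Of the two solvents in the conductor-like model, acetonitrile gives the higher barrier, by 0.9 kcal/mol. The charges are IAO charges. The labelled atoms are, as drawn, the ring carbons C2, C3, C4 and C7, and the bonds that change at them are C3-C7, C3-C2, C4-C7 and C2-C4. The labelled atoms bear 0.18 e more charge, whatever its sign, at the transition state than at the reactant end of the path. Of every 100 steps computed alike whose labelled atoms bear over 0.10 e more charge, signs aside, at the transition state, acetonitrile in the conductor-like model lowers the barrier in 62, leaves it about the same in 21 and raises it in 17: this step is one of the 17 with the higher barrier; in SMD acetonitrile raises this step's barrier.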